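Which groups sit on the reacting atoms? In `CC[C:5](C)=[N+:4]=[N-:2]`, C5 carries a methyl group and an ethyl group and is doubly bonded to N4; N4 bears a positive formal charge and is doubly bonded to the terminal N2, which bears a negative one. In `O=[N+]([O-])[CH:8]=[CH2:1]`, C8 carries a nitro group and one hydrogen, and C1, at the other end of the carbon-carbon double bond, is a methylene end with two hydrogens. The product as drawn is `CC[C@@:5]1(C)[N:4]=[N:2][CH2:1][C@@H:8]1[N+](=O)[O-]`. The step drawn here, read from left to right, is a 1,3-dipolar cycloaddition of a diazo compound to an alkene.

Which atoms of one molecule meet which atoms of the other? Two bonds form. C5-C8 forms between the carbon of the diazo compound and the carbon that bears the nitro group. N2-C1 forms between the terminal nitrogen and the methylene end.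

What becomes of the bonds already there? C5-N4 drops to a single bond, and C8-C1 drops to a single bond. Between N4 and N2 the drawing shows a double bond on both sides of the arrow. No bond breaks, and every atom of both molecules stands in the product.

What stays as it was? The nitro group, the methyl group and the ethyl group keep their own bonds: none of these stands among the bonds that change.

What is new in the product? A ring of five atoms closes through C5, N4, N2, C1 and C8. C5 now bears four different neighbours: the methyl group, the ethyl group, N4 and C8. C8 bears the nitro group and a hydrogen inside its ring bonds, and C1 is a methylene between N2 and C8. N4 and N2 carry no formal charge, and C5 and C8 are stereocentres, each drawn with a defined configuration.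

Counted from the complex of the two partners: electronic energies, gas phase, geometries from B3LYP-D3(BJ)/def2-SVP throughout. From the separated molecules this step's barrier at B3LYP-D3(BJ)/def2-SVP reads -1.1 kcal/mol: the minus sign means that the saddle point lies below them; they first bind to a complex 10.8 kcal/mol below them, and from that complex the barriers here are counted. The depth of the complex is no sharp number here: in a double-zeta basis close partners borrow each other's basis functions, and that lowers both the complex and the transition state by a few kcal/mol against the separated molecules.

From B3LYP-D3(BJ)/def2-SVP to ωB97M-V/def2-TZVP this step's barrier goes from 9.7 kcal/mol to 10.2 kcal/mol: by +0.5 kcal/mol. Its class, 674 steps computed alike, has a median of +2.0 kcal/mol for that change, with eight of ten from +1.0 kcal/mol to +3.0 kcal/mol: this step lies under the lower end of that span. What to allow for on a next step of this class computed alike: 1.0 kcal/mol around the barrier at B3LYP-D3(BJ)/def2-SVP with the class's median added, as in eight of ten or more of these steps. For this step the sum is 11.7 kcal/mol and the barrier at ωB97M-V/def2-TZVP 10.2 kcal/mol: 1.5 kcal/mol apart, outside the allowance; with nothing added the two barriers lie 0.5 kcal/mol apart; this step is one of the 674 steps counted.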